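`C/[C:3](N)=[C:7](/N)C[NH:8][C:6]#N`

C3 bears a methyl group and an amino group, C7 bears an amino group and a methylene group, and that methylene group is bonded to N8, an amine nitrogen with one hydrogen whose other bond goes to C6, the carbon of a cyano group: `C/[C:3](N)=[C:7](/N)C[NH:8][C:6]#N>>C[C@:3](N)([C:6]#N)[C@@:7]1(N)C[NH:8]1`. In this step, as in every member of its class, a carbon-carbon bond forms, a carbon-nitrogen bond forms, a carbon-nitrogen bond breaks and a carbon-carbon double bond becomes a single bond; the members are steps that start from one molecule, all from two public data sets and recomputed here. The class takes in which changing bonds share an atom and leaves out all else in a structure; in size the members go up to 10 non-hydrogen atoms. The reactant is an open chain and holds no ring. Four atoms take part in the bond changes: C3 and C7 of the double bond, N8, and C6 of the cyano group. N8-C6 breaks, which parts the cyano group from N8, and C3-C6 forms, which attaches that group through C6 to C3. N8-C7 forms as well, joining the amine nitrogen to the carbon that carries its methylene neighbour. C7-C3 drops to a single bond. At the saddle point the reacting atoms C3, C6, N8 and C7 form a ring of four atoms. New in the product is a three-membered ring of C7, the methylene carbon and N8. C3 now bears the methyl, amino and cyano groups besides C7, and both C3 and C7 are stereocentres as drawn. B3LYP-D3(BJ)/def2-SVP, gas phase, for energies, geometries and harmonic frequencies alike; in this class one molecule passes through the saddle point, and both barriers count from the minimum at the reactant end of the path. To the electronic barrier is added the change in zero-point energy, the energy that a molecule's vibrations keep even at absolute zero. A correction of -1.0 kcal/mol leads from this step's barrier of 57.4 kcal/mol in electronic energy to 56.4 kcal/mol with zero-point energy. Four in five of 180 counted steps of the class show a correction from -3.8 kcal/mol to -1.2 kcal/mol, median -2.0 kcal/mol; this step's correction lies over that range. The rule to carry over: electronic barrier less 2.0 kcal/mol gives the barrier with zero-point energy, within 1.8 kcal/mol for at least four in five counted steps. The rule's answer for this step is 55.4 kcal/mol, the calculated barrier 56.4 kcal/mol; they part by 1.0 kcal/mol: inside the margin; the margin is the greater distance from the median to an end of the range, so a step past the end nearer the median may still fall inside it.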